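Notes to self on this hydrogen shift, starting from the drawing. The reactant is `C=C/C=C\[C@@H](C)O[Si](C)(C)C`, with labels `C[Si](C)(C)O[C@H:6](C)/[CH:9]=[CH:8]\[CH:4]=[CH2:1]`. C6 is a saturated carbon that carries four different things: the trimethylsilyloxy group, a methyl group, the migrating hydrogen H6, and the vinylic carbon C9. From C9 the chain runs on through C8 and C4 to C1, and C1 is an unsubstituted methylene end. The C9-C8 double bond is drawn cis. The product is `C/C=C\C=C(/C)O[Si](C)(C)C`.

Bookkeeping of the bonds, read off the two drawings. H6-C6 breaks. H6-C1 forms, so C1 ends up as a methyl group. C6-C9 rises to a double bond, and this puts the silyloxy oxygen directly on an alkene carbon. C9-C8 drops to a single bond. C8-C4 rises to a double bond. C4-C1 drops to a single bond. The whole diene unit has moved along the chain by one position.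

What one would expect without any numbers. The forecaster pictured the hydrogen as shared between the two chain ends in one cyclic arrangement while the double bonds reorganise. From that the forecaster concluded that neither bond to H6 would run ahead of the other and that the path would have one stage. The hydrogen was thought to sit roughly midway between its two carbons at the top, so a central transition state was expected. For the height, the forecaster reasoned that the parent shift without substituents should be demanding. It reasoned that the oxygen on C6 would weaken the bond being broken and that the methyl group on C6 would add further stabilisation at that end, so the barrier should come out somewhat below the parent case.

Now the walk along the path. Conventions before anything else: the level is B3LYP-D3(BJ)/def2-SVP in the gas phase and the energies are given in electronic energy, unless something else is named; a barrier is counted from the minimum at the reactant end of the path. Also, bond orders are Wiberg bond orders in the IAO basis.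

At the first stop I watch the two bonds to H6 and nothing else: at 25% of the stretch of the path in which the bonds change the electronic energy at B3LYP-D3(BJ)/def2-SVP in the gas phase is 19.1 kcal/mol above the minimum at the reactant end of the path, with H6-C1 at 1.81 Å (bond order 0.11), H6-C6 at 1.13 Å (0.81).

Next question: where is the top, and how high is it? On location, the transition state comes at 52% of the stretch of the path in which the bonds change. The climb to it comes out as a 29.4 kcal/mol barrier in electronic energy above the minimum at the reactant end of the path at B3LYP-D3(BJ)/def2-SVP in the gas phase. Single points on the same geometries give a 34.5 kcal/mol barrier in electronic energy above the minimum at the reactant end of the path at ωB97M-V/def2-TZVP//B3LYP-D3(BJ)/def2-SVP in the gas phase. As for that height, the blind forecast of 31.0 kcal/mol for the barrier in electronic energy above the minimum at the reactant end of the path at B3LYP-D3(BJ)/def2-SVP in the gas phase was 1.6 kcal/mol too high, which counts as a hit. Regarding where the top sits, the blind forecast that the transition state would be central holds: judged by how far the bond changes have come, the transition state is central.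

What do the two bonds to H6 look like against each other at the top? In the calculation, H6-C6 and H6-C1 are about equally far along at the transition state. Sequence over the whole path: the blind forecast that the two bonds would change together along the path is left without a verdict here.

The profile itself is the next thing to note. The forecast that the path would run in one stage holds: the path has a single stage.

The last stop lies close to the product end, and again the thing to look at is H6 between its old and its new carbon: at 94% of the stretch of the path in which the bonds change the electronic energy at B3LYP-D3(BJ)/def2-SVP in the gas phase is 11.9 kcal/mol above the minimum at the reactant end of the path, with H6-C1 at 1.11 Å (bond order 0.89), H6-C6 at 1.98 Å (0.05).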